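Study notes on one step, reading the drawing: `c1cc(c2c(c1)c(C#N)c[nH]2)N(/C(=C(/C#N)C(=O)N(C)C)N[C@@H]1C(=O)N(CC(=O)N2CCCC2)CCCC1)[C:9]([O:1][C:4](C)([CH3:2])C)=[O:6]>>O=C(N1CCCC1)CN1CCCC[C@@H](C1=O)N/C(=C(\C#N)C(N(C)C)=O)N(c1c2[nH]cc(C#N)c2ccc1)[C:9]([OH:6])=[O:1].C[C:4](=[CH2:2])C`.

On the left, C9 is a carbonyl carbon. O6 is its double-bonded oxygen and O1 its single-bonded oxygen, and its third neighbour is a nitrogen that also carries a cyano-substituted indole ring and an alkene carbon. That alkene carbon carries a second nitrogen, which links it to a seven-membered lactam ring; the other alkene carbon holds a cyano group and a dimethylamide group. O1 is bonded to C4, a carbon with three methyl groups on it. C2 is one of those methyl carbons, and H2 is one of its hydrogens.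

Read left to right, the step is a loss of isobutene from a tert-butyl carbamate.

On the right, O6 carries the former H2, C9 is double-bonded to O1, and C4 and C2 are the double-bonded carbons of isobutene. So one bond forms and two break: O6-H2 forms, while O1-C4 and C2-H2 break. C9-O6 becomes a single bond, C9-O1 turns into a double bond, and C4-C2 becomes double.

Open questions for the transition state: how stretched is O1-C4, how close are O6 and H2, and how much of C2-H2 remains? What happens around C9?

Baseline for the two breaking bonds: O1-C4 at 1.47 Å at the reactant end and C2-H2 at 1.09 Å at the start of the path. For comparison on the forming bond, the calculation shows O6-H2 at 0.98 Å at the path's product end. The optimised saddle point shows O6-H2 of length 1.42 Å and O1-C4 at 2.31 Å and C2-H2 at 1.26 Å at the saddle point.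

Lengths alone leave the bonding open. A note for later: GFN2-xTB yielded the Wiberg bond orders. On H2 there are C2-H2 with a bond order of 0.54 in the transition state and O6-H2 with a bond order of 0.28. For the oxygen on C4 there is O1-C4 with a bond order of 0.13.

And the two oxygens on the carbonyl carbon? Here the saddle point shows C9-O6 with a bond order of 1.34 and C9-O1 with a bond order of 1.50. The two carbons of the coming alkene have C4-C2 with a bond order of 1.39.

Now the energy: how high is this saddle point, and where do the products lie? Convention for everything below: the zero is the minimum on the reactant side, with gas-phase electronic energy.

The origin of coordinates and energies is OrbMol v2, a neural network potential. The potential aims to copy ωB97M-V with def2-TZVPD. A small network taught on similar steps at the potential's target DFT level corrected each electronic energy.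

For this step the computation gives a barrier of 38.2 kcal/mol. The barrier comes from a single starting conformer.

The products, with the acid group on the nitrogen and isobutene split off, come with an energy change of 13.5 kcal/mol between the two end minima, with the products still together as one complex. Zero-point energy is left out of the electronic energies, while a hydrogen moves in this step.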